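The question is how high the barrier of the step `CC(=O)OC[C@H:9](C(C)C)[C:3](=O)[CH:2]=[N+:6]=[N-:4]>>CC(=O)OC[C@H:9](C(C)C)[CH:2]=[C:3]=O.[N:6]#[N:4]` lies and what its transition state looks like.

The forecaster thought that the secondary carbon C9 would help the shift since its bond to C3 could donate into a vacancy emerging at C2. The forecaster reasoned that loosening the carbon-nitrogen bond would be the main work in the barrier. The forecaster assumed that the loss of dinitrogen would trigger the shift of C9. The forecaster inferred that C2-N6 would be considerably stretched at the transition state and that C9-C3 would have only begun to lengthen. The forecaster expected the products to lie strongly downhill, and it reasoned that the skeleton at the transition state should therefore stay on the reactant side. The forecaster concluded that the barrier would come from balancing the strength of the carbon-nitrogen bond against the help from C9 and the exothermicity, and that the transition state would be early.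

As drawn, from left to right, this step is a Wolff rearrangement.

Read the drawing atom by atom. In the reactant, C3 carries the carbonyl oxygen and is bonded to both C9 and C2. C9 bears the isopropyl group and the methylene arm with the acetate ester. C2 bears one hydrogen and the diazo unit, with N6 attached to C2 and N4 at the end. The isopropyl group and the acetate arm stay on C9 on both sides of the arrow, so neither of them belongs to the bonds that change. One bond forms and two break: C9-C2 forms, while C9-C3 and C2-N6 break. C3-C2 rises to a double bond, which leaves C3 at the centre of the ketene, joined to oxygen and to C2. N6-N4 rises to a triple bond as N6 and N4 leave as a separate dinitrogen molecule.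

Take the bond that C9 gives up. The optimised reactant has a C9-C3 distance of 1.53 Å at the reactant end of the path, and the saddle point has a C9-C3 distance of 1.59 Å at the transition state. The forecast of 1.65 Å for C9-C3 was 0.06 Å too long, which counts as a hit.

Now the carbon-nitrogen bond at C2. The reactant shows a C2-N6 distance of 1.31 Å at the reactant end of the path, and the saddle point shows a C2-N6 distance of 2.17 Å at the transition state. The forecast of 2.00 Å for C2-N6 was 0.17 Å too short.

The bond being made has a C9-C2 distance of 2.21 Å, set against a C9-C2 distance of 1.52 Å at the product end of the path.

Lengths alone leave open how much of each bond survives at the saddle point. The charges are IAO charges and the bond orders are of Wiberg's kind, in the IAO basis, at B3LYP-D3(BJ)/def2-SVP. Electron sharing there comes to a C9-C3 bond order of 0.81 at the transition state and a C2-N6 bond order of 0.23, with a C9-C2 bond order of 0.17 for the bond being made. The two remaining links show a C3-C2 bond order of 1.36 and an N6-N4 bond order of 2.95. Measured as progress, C2-N6 has covered 83% of the way to its product bond order, and C9-C3 has covered 16% of the way to its product bond order. C9-C2 has covered 17% of the way to its product bond order. On average the three forming and breaking bonds stand at 38% of their change in bond order. The blind forecast that the transition state would be early holds: this is an early transition state.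

The shape of the whole path comes next: the path has a single stage, and along the path C2-N6 changes before C9-C3.

That leaves the energies. The level is B3LYP-D3(BJ)/def2-TZVP//B3LYP-D3(BJ)/def2-SVP in the gas phase and the energies are given in electronic energy, unless something else is named; a barrier is counted from the reactant at its lowest located minimum. The overall change comes out as a reaction energy in electronic energy between the separate, relaxed molecules of the two sides at B3LYP-D3(BJ)/def2-TZVP//B3LYP-D3(BJ)/def2-SVP in the gas phase that comes to -27.6 kcal/mol. With the saddle point and the minima on both sides kept as optimised at B3LYP-D3(BJ)/def2-SVP, the barrier in electronic energy above the reactant at its lowest located minimum in the gas phase comes to 43.3 kcal/mol at B3LYP-D3(BJ)/def2-SVP, 40.0 kcal/mol at B3LYP/6-31G(d), 36.0 kcal/mol at M06-2X/6-311+G(d,p), 37.6 kcal/mol at ωB97X-D/def2-TZVP and 37.9 kcal/mol at B3LYP-D3(BJ)/def2-TZVP. The blind forecast of 27.0 kcal/mol for the barrier in electronic energy above the reactant at its lowest located minimum at B3LYP-D3(BJ)/def2-TZVP//B3LYP-D3(BJ)/def2-SVP in the gas phase was 10.9 kcal/mol too low.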